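`COC(=O)C[N+:2](=[CH2:6])[O-:4].CC(=O)N[CH:8]=[CH2:1]`

Five atoms make up the ring in which the bonds change: C6, N2 and O4 of the dipole, and the two alkene carbons, C1 and C8. The dipole is `COC(=O)C[N+:2](=[CH2:6])[O-:4]`, with a formal positive charge on its middle atom N2, a formal negative charge on O4, and a chain on N2 that ends in the methyl ester group. Its partner is `CC(=O)N[CH:8]=[CH2:1]`, in which C8 carries the acetamido group and C1 is a methylene end. Two bonds form on every path, and they can pair the atoms in two ways. In one pairing, C6-C1 and O4-C8 form, and the substituted carbon ends up bonded to oxygen: `COC(=O)C[N+:2](=[CH2:6])[O-:4].CC(=O)N[CH:8]=[CH2:1]>>COC(=O)C[N:2]1[CH2:6][CH2:1][C@H:8](NC(C)=O)[O:4]1`. In the other, C6-C8 and O4-C1 form, and the substituted carbon ends up bonded to carbon: `COC(=O)C[N+:2](=[CH2:6])[O-:4].CC(=O)N[CH:8]=[CH2:1]>>COC(=O)C[N:2]1[CH2:6][C@@H:8](NC(C)=O)[CH2:1][O:4]1`. Each product holds a five-membered ring of N2, O4 and three carbons. C6-N2 drops to a single bond, and C1-C8 drops to a single bond as well. Each pairing also comes in an endo and an exo form. That makes four paths: exo substituted carbon at oxygen, exo substituted carbon at carbon, endo substituted carbon at carbon and endo substituted carbon at oxygen.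

How long are the two forming bonds at each transition state? How high is each barrier? Does the choice of pairing, or the choice between endo and exo, weigh on it? For the pairing that joins C8 to O4, the optimised structures show lengths of 2.13 Å for C6-C1 and 2.29 Å for O4-C8 at the transition state of the exo substituted carbon at oxygen path and lengths of 2.11 Å for C6-C1 and 2.28 Å for O4-C8 at the transition state of the endo substituted carbon at oxygen path. For the pairing that joins C8 to C6, the calculation has lengths of 2.15 Å for C6-C8 and 2.06 Å for O4-C1 at the transition state of the exo substituted carbon at carbon path and lengths of 2.08 Å for C6-C8 and 2.12 Å for O4-C1 at the transition state of the endo substituted carbon at carbon path. The next matter is the progress of the forming bonds, and the bond orders are of Wiberg's kind, in the IAO basis, at B3LYP-D3(BJ)/def2-SVP. In the pairing that joins C8 to O4, on average the two forming bonds stand at 35% of their change in bond order at the transition state of the exo substituted carbon at oxygen path, and on average the two forming bonds stand at 36% of their change in bond order at the transition state of the endo substituted carbon at oxygen path. In the pairing that joins C8 to C6, on average the two forming bonds stand at 42% of their change in bond order at the transition state of the exo substituted carbon at carbon path, and on average the two forming bonds stand at 43% of their change in bond order at the transition state of the endo substituted carbon at carbon path.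

The barriers come next, and here the level is ωB97M-V/def2-TZVP//B3LYP-D3(BJ)/def2-SVP in the gas phase, energies are told in electronic energy and a barrier is measured from the separated molecules, save where something else is named. Across the four computed paths, in rising order of the barrier in electronic energy above the separated molecules at ωB97M-V/def2-TZVP//B3LYP-D3(BJ)/def2-SVP in the gas phase: the endo substituted carbon at oxygen path, 9.2 kcal/mol, and the exo substituted carbon at oxygen path, 9.2 kcal/mol, about the same; the endo substituted carbon at carbon path, 10.9 kcal/mol; the exo substituted carbon at carbon path, 14.3 kcal/mol. For the two paths that join C8 to O4, the barrier in electronic energy above the separated molecules at ωB97M-V/def2-TZVP//B3LYP-D3(BJ)/def2-SVP in the gas phase of the exo substituted carbon at oxygen path and that of the endo substituted carbon at oxygen path lie 0.0 kcal/mol apart, which counts as about the same. On this pair the verdict is plain: the exo substituted carbon at oxygen path and the endo substituted carbon at oxygen path lie too close to name a winner. Turning to the pairing that joins C8 to C6, the barrier in electronic energy above the separated molecules at ωB97M-V/def2-TZVP//B3LYP-D3(BJ)/def2-SVP in the gas phase of the exo substituted carbon at oxygen path lies 1.7 kcal/mol below that of the endo substituted carbon at carbon path. For the two exo forms, the barrier in electronic energy above the separated molecules at ωB97M-V/def2-TZVP//B3LYP-D3(BJ)/def2-SVP in the gas phase of the exo substituted carbon at oxygen path lies 5.1 kcal/mol below that of the exo substituted carbon at carbon path.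

How evenly do the two forming bonds share the progress at each transition state? Computed across the paths, in rising order of the synchronicity at the transition state: the exo substituted carbon at oxygen path, 0.77, and the endo substituted carbon at oxygen path, 0.78, about the same; the endo substituted carbon at carbon path, 0.93; the exo substituted carbon at carbon path, 0.99. Within single paths, at the transition state of the endo substituted carbon at oxygen path, C6-C1 is further along than O4-C8, and C6-C8 and O4-C1 are about equally far along at the transition state of the exo substituted carbon at carbon path. Where does each transition state stand along its path? For the pairing that joins C8 to O4, the transition state of the exo substituted carbon at oxygen path is early, and the transition state of the endo substituted carbon at oxygen path is early. For the pairing that joins C8 to C6, the transition state of the exo substituted carbon at carbon path is central, and the transition state of the endo substituted carbon at carbon path is central. Does the share of bond change reached at the transition state go along with the barrier here?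

Among the four paths, in every pair that differs in both, the lower barrier in electronic energy above the separated molecules at ωB97M-V/def2-TZVP//B3LYP-D3(BJ)/def2-SVP in the gas phase goes with the smaller mean share of their change in bond order that the two forming bonds have made at the transition state; in one further pair the barrier differs though that share does not.

Now the reaction energies. In the calculation, in rising order of the reaction energy in electronic energy between the separate, relaxed molecules of the two sides at ωB97M-V/def2-TZVP//B3LYP-D3(BJ)/def2-SVP in the gas phase: the endo substituted carbon at oxygen path, -39.9 kcal/mol, and the exo substituted carbon at oxygen path, -39.9 kcal/mol, about the same; the endo substituted carbon at carbon path, -34.4 kcal/mol, and the exo substituted carbon at carbon path, -34.4 kcal/mol, about the same. Does the reaction energy go along with the barrier here?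

Among the four paths, in every pair that differs in both, the lower barrier in electronic energy above the separated molecules at ωB97M-V/def2-TZVP//B3LYP-D3(BJ)/def2-SVP in the gas phase goes with the lower reaction energy between the separate, relaxed molecules of the two sides; in one further pair the barrier differs though the reaction energy does not.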